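Which bonds have to be made and broken in the step `CN1[CH2:4][C:7](c2ccccc2Cl)=[C:9](C)[CH2:5]1>>Cn1[cH:4][c:7](-c2ccccc2Cl)[c:9](C)[cH:5]1.[H][H]`, and how high is its barrier? The step drawn here, read from left to right, is a loss of dihydrogen from a five-membered ring (a 1,4-elimination across the ring). The bond to be made is H4-H5, and the bonds to be broken are H4-C4 and C5-H5. Three other bonds change order, all of them inside the ring: C4-C7, C9-C5 and C7-C9. The reactant, `C[C:9]1=[C:7](c2ccccc2Cl)[CH2:4]N(C)[CH2:5]1`, is a five-membered ring of one nitrogen and four carbons, read round as the nitrogen, C4, C7, C9, C5 and back to the nitrogen. Its one ring double bond is C7-C9. The nitrogen carries a methyl group. C4 and C5 are methylene carbons, each bonded to the nitrogen and each bearing two hydrogens; H4 is one of the pair on C4, and H5 is one of the pair on C5. C4 and C5 share no bond, and the nitrogen stands between them in the ring. C7 bears a phenyl ring with a chlorine on the carbon next to the point of attachment, and C9 bears a methyl group. No bond to the nitrogen, to either methyl group or to the chlorinated phenyl ring is among those that change. In the product `C[c:9]1[cH:5]n(C)[cH:4][c:7]1-c1ccccc1Cl`, C4-C7 rises to a double bond, C9-C5 rises to a double bond and C7-C9 drops to a single bond, and C4 and C5 each bear one hydrogen. H4 and H5 leave as dihydrogen, `[H][H]`. The geometries come from B3LYP-D3(BJ)/def2-SVP; the barriers, electronic energies in the gas phase, count from the reactant at its lowest located minimum. 47.6 kcal/mol at B3LYP/def2-SVP, 45.8 kcal/mol at B3LYP-D3(BJ)/def2-SVP: this step's barrier moves by -1.8 kcal/mol between the two. The class's own record, 149 steps computed alike: a median move of -1.5 kcal/mol, eight of ten from -2.1 kcal/mol to -0.9 kcal/mol: this step lies inside that span. Add the class's median to a barrier at B3LYP/def2-SVP: in eight of ten or more of these steps the sum lay within 0.6 kcal/mol of the barrier at B3LYP-D3(BJ)/def2-SVP; on a next step of the class allow for as much. Held against this step: the sum, 46.1 kcal/mol, lies 0.3 kcal/mol from the barrier at B3LYP-D3(BJ)/def2-SVP, 45.8 kcal/mol: inside the allowance.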